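The bonds that have to break in `O=[S:8]1(=O)[CH2:3][CH:2]=[CH:6][C@H:7]1c1ccccc1F>>O=[S:8]=O.Fc1ccccc1/[CH:7]=[CH:6]\[CH:2]=[CH2:3]` are C3-S8 and C7-S8. The step drawn here, read from left to right, is a cheletropic loss of sulfur dioxide from a 3-sulfolene to a diene.

On the left stands a single molecule, a five-membered ring made of S8, C3, C2, C6 and C7. S8 carries two oxygens, each drawn with a double bond. C3 is a methylene group with two hydrogens. C2 and C6 carry one hydrogen each and share the one carbon-carbon double bond of the ring. C7 carries one hydrogen and an ortho-fluorophenyl group, and it is drawn as a stereocentre.

On the right stand two molecules. One is sulfur dioxide, made of S8 and its two oxygens. The other is an open chain of four carbons, running C3, C2, C6, C7, with a methylene end at C3 and the fluorophenyl group at C7. C3-C2 rises to a double bond. C6-C7 rises to a double bond as well, and C2-C6 drops to a single bond. C7 is now a doubly bonded carbon with one hydrogen, and its stereocentre is gone. Across C6-C7, the fluorophenyl group and C2 stand cis as drawn.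

Both levels are run on one set of geometries, from B3LYP-D3(BJ)/def2-SVP; by reaction energy is meant the difference between the separate, relaxed molecules of the two sides; electronic energies in the gas phase are used throughout. For this step the calculation gives a reaction energy of 14.0 kcal/mol at M06-2X/def2-TZVP and of 15.4 kcal/mol at ωB97M-V/def2-TZVP; that is a shift of +1.4 kcal/mol. Over 493 counted steps of this class, the median shift is +0.8 kcal/mol and eight of ten fall between +0.4 kcal/mol and +1.5 kcal/mol; among those counted, this step lies inside that span. As to a further step of the class, add 0.8 kcal/mol to the value at M06-2X/def2-TZVP, and the result estimates its reaction energy at ωB97M-V/def2-TZVP, with a margin of 0.7 kcal/mol (how far the span above reaches from its median); what the margin covers is the shift's spread among the counted steps, not the error of either level. For this step the rule yields 14.0 kcal/mol plus 0.8 kcal/mol, that is 14.8 kcal/mol, against 15.4 kcal/mol at ωB97M-V/def2-TZVP, 0.6 kcal/mol away, inside the margin.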